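All four paths start from the same two molecules: the furan `Cl[c:3]1o[cH:7][cH:2][cH:1]1`, with chlorine on C3, and the aldehyde `Fc1cccc([CH:6]=[O:9])c1`, whose group is C6 double-bonded to O9. Each path joins the two ring carbons bonded to the furan oxygen, C3 and C7, to the two atoms of that aldehyde group. Two bonds form in each case. C6-O9, C3-C1 and C7-C2 drop to single bonds, and C2-C1 rises to a double bond. On every path the reacting atoms form a ring of six atoms at the transition state.

The fork lies in how the atoms pair up, and then in a name. The endo meta path is drawn as `Cl[c:3]1o[cH:7][cH:2][cH:1]1.Fc1cccc([CH:6]=[O:9])c1>>Fc1cccc([C@@H:6]2[C@H:7]3O[C@:3](Cl)([CH:1]=[CH:2]3)[O:9]2)c1`. Here C7-C6 forms and C3-O9 forms, which places O9 on the carbon that bears chlorine. The exo meta path makes these same two bonds and ends in `Fc1cccc([C@H:6]2[O:9][C@:3]3(Cl)[CH:1]=[CH:2][C@H:7]2O3)c1`. The two ortho paths pair the atoms the other way: C3-C6 forms and C7-O9 forms. The exo ortho path ends in `Fc1cccc([C@H]2O[C@@H]3C=C[C@@]2(Cl)O3)c1`, the endo ortho path in `Fc1cccc([C@H]2O[C@H]3C=C[C@]2(Cl)O3)c1`.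

Three questions stand open. What do the new bonds look like at each transition state? How high is each barrier? Do the pairing of atoms and the endo or exo name separate the paths?

Bond orders are Wiberg bond orders in the IAO basis, at B3LYP-D3(BJ)/def2-SVP. Take the endo meta path to begin with. Its optimised transition state has lengths of 1.87 Å for C7-C6 and 1.97 Å for C3-O9 at the transition state of the endo meta path. In the calculation, C7-C6 has made 63% of its change in bond order, and C3-O9 has made 41% of its change in bond order.

Energies enter at this point. The setting, unless another is named: electronic energy, ωB97M-V/def2-TZVP//B3LYP-D3(BJ)/def2-SVP, the gas phase, with a barrier measured from the separated molecules. This path comes to a barrier on the endo meta path of 23.6 kcal/mol in electronic energy above the separated molecules at ωB97M-V/def2-TZVP//B3LYP-D3(BJ)/def2-SVP in the gas phase.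

Now the exo ortho path, with the other pairing of atoms. Its transition state has lengths of 1.99 Å for C3-C6 and 1.86 Å for C7-O9 at the transition state of the exo ortho path. Here C3-C6 has made 56% of its change in bond order, and C7-O9 has made 50% of its change in bond order. The calculation arrives at a barrier on the exo ortho path of 24.9 kcal/mol in electronic energy above the separated molecules at ωB97M-V/def2-TZVP//B3LYP-D3(BJ)/def2-SVP in the gas phase.

The endo ortho path forms the same two bonds. Its transition state shows lengths of 1.94 Å for C3-C6 and 1.92 Å for C7-O9 at the transition state of the endo ortho path. Computed, C3-C6 has made 58% of its change in bond order, and C7-O9 has made 47% of its change in bond order. For this path there is a barrier on the endo ortho path of 23.0 kcal/mol in electronic energy above the separated molecules at ωB97M-V/def2-TZVP//B3LYP-D3(BJ)/def2-SVP in the gas phase.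

The exo meta path returns to the first pairing. Its transition state has lengths of 1.89 Å for C7-C6 and 1.96 Å for C3-O9 at the transition state of the exo meta path. Again in the calculation, C7-C6 has made 63% of its change in bond order, and C3-O9 has made 42% of its change in bond order. This path shows a barrier on the exo meta path of 24.1 kcal/mol in electronic energy above the separated molecules at ωB97M-V/def2-TZVP//B3LYP-D3(BJ)/def2-SVP in the gas phase.

Place the two endo paths side by side. The barrier in electronic energy above the separated molecules at ωB97M-V/def2-TZVP//B3LYP-D3(BJ)/def2-SVP in the gas phase of the endo ortho path and that of the endo meta path lie 0.6 kcal/mol apart, which counts as about the same. On the question of a winner, the endo ortho path and the endo meta path lie too close to name a winner.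

What does the endo or exo name do within one pairing of atoms? For the ortho pairing, from the endo ortho path to the exo ortho path the barrier in electronic energy above the separated molecules at ωB97M-V/def2-TZVP//B3LYP-D3(BJ)/def2-SVP in the gas phase goes up by 1.9 kcal/mol, from 23.0 kcal/mol to 24.9 kcal/mol. For the meta pairing, the barrier in electronic energy above the separated molecules at ωB97M-V/def2-TZVP//B3LYP-D3(BJ)/def2-SVP in the gas phase on the endo meta path, 23.6 kcal/mol, and that on the exo meta path, 24.1 kcal/mol, are about the same.

What of the two paths that differ in both pairing and name? Between the exo meta and endo ortho paths, the barrier in electronic energy above the separated molecules at ωB97M-V/def2-TZVP//B3LYP-D3(BJ)/def2-SVP in the gas phase on the exo meta path, 24.1 kcal/mol, is higher than that on the endo ortho path, 23.0 kcal/mol.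

Where along its path does each transition state stand? As computed, the transition state is central in all four paths.

The two sides of each reaction remain to be compared: in rising order of the reaction energy in electronic energy between the separate, relaxed molecules of the two sides at ωB97M-V/def2-TZVP//B3LYP-D3(BJ)/def2-SVP in the gas phase: the endo ortho path, 0.7 kcal/mol, and the endo meta path, 1.2 kcal/mol, and the exo meta path, 1.2 kcal/mol, and the exo ortho path, 1.6 kcal/mol, about the same.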